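The forecaster thought of which ends of the two molecules would meet. The step as drawn is `C[C:2]1=[N+:7]([O-:6])CCC1.CO[C:8](C)=[CH2:4]>>CO[C@:8]1(C)[O:6][N:7]2CCC[C@@:2]2(C)[CH2:4]1`. The step drawn here, read from left to right, is a 1,3-dipolar cycloaddition of a nitrone to an alkene. Partner A is `C[C:2]1=[N+:7]([O-:6])CCC1`, which bears C2, O6 and N7, and partner B is `[CH2:4]=[C:8](C)OC`, which bears C4 and C8.

What can be read off before any calculation? C2 stands in a five-membered ring with N7 and carries a methyl group, and O6 is attached to N7. C8 carries a methyl group and a methoxy group, and C4 is the methylene end. Two bonds form, C2-C4 and O6-C8. C2-N7 drops to a single bond, and C4-C8 drops to a single bond.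

From these structures the forecaster reasoned that the methoxy group would polarize the alkene. It reasoned that C4 would be the electron-rich end and that C8 would carry a partial positive charge. The forecaster judged C2 to be the electrophilic end of the dipole and O6 to be the nucleophilic end. The push of C4 into C2 was thought to be the main interaction, and O6 was expected to close onto C8 only as positive charge built there. It expected C2-C4 to be clearly the shorter of the two forming distances and O6-C8 to stay long. The forecaster argued that the groups on C2 and C8 would push the transition state earlier and raise the barrier somewhat. It concluded that the transition state would be early, with the forming bonds still distant from their final lengths.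

All of that is reasoning, so each part needs a test. How many stages does the path have? In the calculation, the path runs in one stage.

Where do the forming bonds stand at the saddle point? The optimised structure has C2-C4 measuring 2.13 Å at the transition state, and the forecast of 2.15 Å for C2-C4 turned out 0.02 Å too long, which counts as a hit. And the oxygen end? That same structure has O6-C8 measuring 2.19 Å. The forecast of 2.55 Å for O6-C8 turned out 0.36 Å too long. A length means little without a yardstick, and the path ends with C2-C4 measuring 1.54 Å at the product end of the path and O6-C8 measuring 1.40 Å.

Lengths leave a question open, and a second measure needs a definition: by bond order is meant the Wiberg bond order in the IAO basis, by charge the IAO charge, at B3LYP-D3(BJ)/def2-SVP. The saddle point carries a bond order of 0.42 for C2-C4 at the transition state and a bond order of 0.28 for O6-C8. The bonds already present stand at a bond order of 1.29 for C2-N7, a bond order of 1.42 for C4-C8 and a bond order of 1.18 for N7-O6. What share of the change is that? C2-C4 stands at 43% of its change in bond order, and O6-C8 stands at 30% of its change in bond order. The two forming bonds have made 36% of their change in bond order on average. The blind forecast that the transition state would be early holds: this is an early transition state.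

How much charge crosses between the partners? Partner A has taken up 0.06 e of charge at the transition state, and partner B has given up 0.06 e of charge at the transition state. Which pair of frontier orbitals lies closer? The gap from the HOMO of partner B to the LUMO of partner A at B3LYP-D3(BJ)/def2-SVP, 5.8 eV, is smaller than the gap from the HOMO of partner A to the LUMO of partner B at B3LYP-D3(BJ)/def2-SVP, 6.3 eV.

The remaining questions concern energy, and its terms have to be fixed first: energies are given in electronic energy with zero-point energy at ωB97M-V/def2-TZVP//B3LYP-D3(BJ)/def2-SVP in the gas phase and a barrier is counted from the complex of the two partners, unless something else is named. What does reaching the saddle-point shape cost each partner? The electronic distortion energy of partner A at B3LYP-D3(BJ)/def2-SVP in the gas phase, 19.1 kcal/mol, is larger than that of partner B, 15.1 kcal/mol. Against that cost stands an electronic interaction energy of -22.9 kcal/mol between the two distorted partners at the transition state at B3LYP-D3(BJ)/def2-SVP in the gas phase. What separates the two ends of the path? The calculation gives a -25.8 kcal/mol reaction energy at ωB97M-V/def2-TZVP//B3LYP-D3(BJ)/def2-SVP in the gas phase, in electronic energy with zero-point energy, between the minima at the two ends of the path.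

How high is the barrier, and how much does the answer depend on the method? One set of structures, the saddle point and the minima on both sides as optimised at B3LYP-D3(BJ)/def2-SVP, gives a barrier in electronic energy with zero-point energy above the complex of the two partners in the gas phase of 19.5 kcal/mol at B3LYP-D3(BJ)/def2-SVP, 22.1 kcal/mol at B3LYP-D3(BJ)/def2-TZVP, 23.0 kcal/mol at ωB97X-D/6-311+G(d,p), 24.6 kcal/mol at ωB97X-D/def2-TZVP and 21.7 kcal/mol at ωB97M-V/def2-TZVP. The blind forecast of 15.0 kcal/mol for the barrier in electronic energy with zero-point energy above the complex of the two partners at ωB97M-V/def2-TZVP//B3LYP-D3(BJ)/def2-SVP in the gas phase turned out 6.7 kcal/mol too low.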